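Let us put the two structures side by side on the board, `N=[C:6]=[CH:3]/[CH:2]=[CH:8]/N` on the left and `[H]/N=[C:6]1\[CH:3]=[CH:2][CH:8]1N` on the right. On seeing them, the forecaster thought of an electrocyclic closure in which four electrons turn an open chain into a small ring. We read the same skeleton off the drawing. C6 is the middle carbon of the cumulated unit, carrying nitrogen on one side and C3 on the other. C8 is the far end of the chain and bears the amino group. C8-C6 forms, and with it a ring of four carbons closes. In the drawing, C8-C2 drops to a single bond. C2-C3 rises to a double bond. C3-C6 drops to a single bond. The double bond from C6 to nitrogen stays in place as drawn and ends up outside the ring.

How did the reasoning go on from there? The forecaster reasoned that C6 would be an electrophilic centre whose bond to nitrogen needs only to be reoriented. It reasoned that the amino group on C8 should push electrons toward the carbon that C8 attacks, mistaking C8 for the nucleophilic carbon of the enamine, which is C2. This supposed pairing across the new bond was expected to ease the climb. Against that, the forecaster thought that a small ring as product should keep the barrier from vanishing. For the geometry, the forecaster pictured the two carbons still clearly apart at the saddle point, and it expected the progress along the path to be about midway.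

Now we turn to the calculation, starting with the geometry. At the saddle point, where the reacting atoms make up a ring of four, the optimised structure has C8-C6 at 2.11 Å at the transition state, against C8-C6 at 1.56 Å at the product end of the path. On that distance, the blind forecast of 2.15 Å for C8-C6 at the transition state was 0.04 Å too long, which counts as a hit.

Next we ask how much bond there is across that gap, and we need a convention: charges are IAO charges and bond orders are Wiberg bond orders in the IAO basis, at B3LYP-D3(BJ)/def2-SVP. The new contact shows a C8-C6 bond order of 0.42 at the transition state. Around the ring we find a C8-C2 bond order of 1.28, a C2-C3 bond order of 1.48 and a C3-C6 bond order of 1.37. Counted as progress, C8-C6 has made 43% of its change in bond order. As for the course of the path, the path runs in one stage. The blind forecast that the transition state would be central holds: this is a central transition state.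

The charges on the two carbons that join can go on the board as well. C8 carries -0.03 e on C8 at the reactant end of the path and -0.04 e on C8 at the transition state. C6 carries 0.18 e on C6 at the reactant end of the path and 0.14 e on C6 at the transition state.

What remains is the energy, and here too we fix the convention beforehand: barriers are counted from the minimum at the reactant end of the path; unless something else is named they are given in electronic energy, in the gas phase, at M06-2X/def2-TZVP//B3LYP-D3(BJ)/def2-SVP. Between the two ends, the calculation finds a reaction energy in electronic energy between the minima at the two ends of the path at M06-2X/def2-TZVP//B3LYP-D3(BJ)/def2-SVP in the gas phase that comes to 4.5 kcal/mol. The climb to the saddle point comes out as a barrier of 32.5 kcal/mol in electronic energy above the minimum at the reactant end of the path at M06-2X/def2-TZVP//B3LYP-D3(BJ)/def2-SVP in the gas phase. Set against this number, the blind forecast of 25.0 kcal/mol for the barrier in electronic energy above the minimum at the reactant end of the path at M06-2X/def2-TZVP//B3LYP-D3(BJ)/def2-SVP in the gas phase was 7.5 kcal/mol too low.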